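Let us begin with what the forecaster had on the desk, and what it lacked. It had the two drawn structures, `C=C(/C=C\C)c1cc(F)cc(F)c1` on the left and `C=C/C=C(\C)c1cc(F)cc(F)c1` on the right, and it was told which bonds change. It had no energy, no length and no bond order from any calculation. You are in the same position for the next few minutes, so read the labelled reaction with me: `Fc1cc(F)cc([C:4](=[CH2:1])/[CH:9]=[CH:2]\[CH3:7])c1>>Fc1cc(F)cc(/[C:4]([CH3:1])=[CH:9]/[CH:2]=[CH2:7])c1`.

What can you read off the drawing? The chain runs from the methylene carbon C1 to C4, then to C9, then to C2, and it ends in the methyl carbon C7. The difluorophenyl ring stands on C4. H7 starts on C7. In the product it sits on C1, so H7-C7 breaks and H7-C1 forms. The double bonds move along the chain as well. C4-C1 drops to a single bond and C9-C4 rises to a double bond. C2-C9 drops to a single bond and C7-C2 rises to a double bond.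

How did the forecaster go on from there? The forecaster pictured one cyclic hydrogen transfer in which H7 would bridge C7 and C1. It reasoned that the geometry drawn at C9 and C2 should bring the methyl hydrogens near C1. The forecaster thought the aryl group on C4 would stabilise the delocalised five-carbon array only mildly, since this carbon, the second in the chain, was thought to carry less of that density than the ends. The barrier was therefore expected to lie close to that of an unsubstituted diene of this kind, and it should be lowered a little by the substituent. The forecaster judged the two sides to be roughly balanced in energy, with the product expected to be the more stable one. From that balance it reasoned that the hydrogen should sit almost midway. The forming bond was expected to be slightly longer than the breaking one, and both should be stretched beyond an ordinary carbon-hydrogen length.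

Now to the computed path, starting with geometry. Where does H7 begin? The optimised reactant has an H7-C7 distance of 1.10 Å at the reactant end of the path. At the saddle point you find an H7-C7 distance of 1.43 Å at the transition state. The forecast of 1.40 Å for H7-C7 is 0.03 Å shorter than the calculated value and counts as a hit. And the other contact of H7? There the structure shows an H7-C1 distance of 1.43 Å. On this distance, the forecast of 1.45 Å for H7-C1 is 0.02 Å longer than the calculated value and counts as a hit.

How high is the saddle point? A word on conventions comes before the answer: the level is ωB97M-V/def2-TZVP//B3LYP-D3(BJ)/def2-SVP in the gas phase and the energies are given in electronic energy, unless something else is named; a barrier is counted from the minimum at the reactant end of the path. The calculation finds a barrier in electronic energy above the minimum at the reactant end of the path at ωB97M-V/def2-TZVP//B3LYP-D3(BJ)/def2-SVP in the gas phase that comes to 37.0 kcal/mol. For that height, the blind forecast of 34.0 kcal/mol for the barrier in electronic energy above the minimum at the reactant end of the path at ωB97M-V/def2-TZVP//B3LYP-D3(BJ)/def2-SVP in the gas phase lies 3.0 kcal/mol under the calculated value.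

How far have the two bonds to H7 come at that point? For the terms, by bond order is meant the Wiberg bond order in the IAO basis, by charge the IAO charge, at B3LYP-D3(BJ)/def2-SVP. The analysis gives H7-C1 with a bond order of 0.47 at the transition state and H7-C7 with a bond order of 0.46. Counted as progress, the two forming and breaking bonds have made 50% of their change in bond order on average. As to where the saddle point lies along the path, the blind forecast that the transition state would be central holds: the transition state is central.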